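On the left of `C1=CC2N(N=C1c1ccc(cc1)Cl)C[C@@H]([CH2:2])N=2.O=C([CH:1]=[CH2:3])OC>>Clc1ccc(C2=NN3C[C@@H]([CH2:2][CH2:3][CH:1]C(=O)OC)N=C3C=C2)cc1`, C2 is a radical methylene carbon attached to a ring carbon of the substrate, and that ring carbon is bonded to an imine nitrogen. In the methyl acrylate, C1 carries the ester group and is double-bonded to C3, a terminal methylene carbon. In the product, C2-C3 is a new bond, C3-C1 becomes single, and C1 bears the unpaired electron next to the ester group. What happens here is an attack of a carbon radical on an alkene that carries an acceptor group.

The forecaster reasoned that a sigma bond replacing a pi bond and an ester-stabilised radical at C1 would make the step exothermic. It expected C2 to be a reactive radical centre. The forecaster concluded that the transition state would be early, with a long forming bond. The forecaster thought that the aryl-bearing heterocycle would bind the acrylate through dipole and dispersion contacts. It reasoned that part of this binding would be lost as the partners adopted the geometry for attack. That loss should raise the barrier.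

The transition state has a C2-C3 length of 2.37 Å in the transition state. On that distance, the guess of 2.30 Å for C2-C3 proved 0.07 Å too short. The alkene bond of the methyl acrylate gives a second measure, with C3-C1 measuring 1.32 Å at the path's reactant end, C3-C1 measuring 1.35 Å at the saddle point and C3-C1 measuring 1.48 Å at the product end of the path.

How high does the step stand, and where does it finish? Both energies and geometries were computed with OrbMol v2, a neural network potential. For the energies, the measure is gas-phase electronic energy, from the complex of the two partners. This step has a barrier of 2.0 kcal/mol. The blind forecast of 7.5 kcal/mol for the barrier lay 5.5 kcal/mol too high. The step finishes with a reaction energy that comes to -31.6 kcal/mol between the two end minima. A single conformer and arrangement of the partners was followed, and a lower one is not ruled out. The potential mimics ωB97M-V in def2-TZVPD.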